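`FC(F)(F)[C:8]#[N+:3][S-:5].FC(F)(F)[N:1]=[CH2:2]>>FC(F)(F)[C:8]1=[N:3][S:5][CH2:2][N:1]1C(F)(F)F`

`[CH:8]#[N+:3][S-:5].FC(F)(F)[N:1]=[CH2:2]>>FC(F)(F)[N:1]1[CH:8]=[N:3][S:5][CH2:2]1`

The two reactions shown share their class: either one, taken from left to right as drawn, is a 1,3-dipolar cycloaddition of a nitrile sulfide to an imine.

The single change between the two structures is the group on C8: a trifluoromethyl group in the trifluoromethyl member, a hydrogen atom in the hydrogen member. On the left-hand side of each reaction stand two molecules. One is the nitrile sulfide, a chain of C8, N3 and S5 with a triple bond C8-N3, a positive formal charge on N3 and a negative formal charge on S5. The other is the imine, with a double bond N1-C2, a methylene end at C2 and a trifluoromethyl group on N1. The right-hand side of each reaction is one neutral molecule with a five-membered ring. Its ring holds C8, N3, S5, C2 and N1 in that order. Two bonds form in both members: C8-N1 and S5-C2. N1-C2 drops to a single bond, and C8-N3 is a double bond on the right-hand side, where the left-hand side has a triple bond. The formal charges on N3 and S5 are gone. The changed group sits directly on C8, an atom whose bonds change: on the left-hand side at the carbon end of the nitrile sulfide, on the right-hand side on the ring carbon between N1 and N3.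

What is compared throughout is the reaction energy at B3LYP-D3(BJ)/def2-SVP in the gas phase; which member has the lower, that is the more negative, reaction energy is said only for differences above 1.0 kcal/mol; the four numbers rest on the structures optimised at B3LYP-D3(BJ)/def2-SVP, on which the harmonic frequencies are computed at the same level; a reaction energy is, for both members, the difference between the separate, relaxed molecules of the two sides, left-hand side subtracted from right-hand side; the conditions behind a free energy are an ideal gas at 1 atm for each molecule, and 298.15 K; two molecules end as one in both reactions: translation and rotation are given up for vibration, a loss of entropy that the free energy counts and the electronic energy does not. In electronic energy the reaction energy of the trifluoromethyl member is -46.0 kcal/mol and that of the hydrogen member -45.9 kcal/mol; the two differ by 0.1 kcal/mol: too close to call. Taken in free energy, the reaction energy is -28.2 kcal/mol in the trifluoromethyl member's case and -30.3 kcal/mol in the hydrogen member's: the hydrogen member is lower in reaction energy by 2.1 kcal/mol. The difference, the hydrogen member's reaction energy less the trifluoromethyl member's, is itself a reaction energy: that of a formal exchange, the hydrogen member's reaction run forwards and the trifluoromethyl member's run backwards. As the kind of energy changes, the trifluoromethyl member's reaction energy shifts by +17.8 kcal/mol, the hydrogen member's by +15.6 kcal/mol: the difference goes from +0.1 kcal/mol to -2.1 kcal/mol, a change of 2.2 kcal/mol. Within the class (71 counted pairs from 58 reactions), this change of the kind of energy shifts a reaction energy by 17.4 kcal/mol and the difference within a pair by 0.6 kcal/mol, median sizes; in eight pairs out of ten the difference changes by at most 1.9 kcal/mol; a lower member is named in electronic energy in 54 pairs; in free energy that member stays lower in 49, gives way in none, and the call is too close in 5; the pairs counted for the class include this pair. In the case of one more pair from this class, take the difference in free energy to be its value in electronic energy: within 1.9 kcal/mol of that value eight times out of ten; the lower member stays the lower in 49 of 54 pairs that can be ranked; one reaction energy alone shifts by 17.4 kcal/mol in the median, at least double the 0.6 kcal/mol of a difference; whether the harmonic treatment is right in itself, these counts do not say. In this pair the difference changes by 2.2 kcal/mol, outside the rule's 1.9 kcal/mol; no ranking can be given in electronic energy; in free energy the hydrogen member is the lower.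

How often such an estimate holds was counted on some computed cases of the class; for further cases it may hold less often.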